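On the left of `CO[C:5]([O:8][C@@H:2](c1ccccc1Cl)[CH:3]=[CH2:4])=[CH2:6]>>CO[C:5](=[O:8])[CH2:6][CH2:4]/[CH:3]=[CH:2]\c1ccccc1Cl`, C2 carries an ortho-chlorophenyl ring and is bonded to O8 and to the vinyl carbon C3, whose methylene end is C4. O8 leads on to C5, which bears a methoxy group and ends in the methylene carbon C6.

The step drawn here, read from left to right, is a Claisen-type [3,3]-sigmatropic rearrangement of an allyl vinyl or allyl aryl ether, sulfide or amine.

C6-C4 forms and O8-C2 breaks. C5-O8 rises to a double bond, giving the ester carbonyl of the product, and C2-C3 rises to a double bond, while C6-C5 and C3-C4 each drop to a single bond. The reacting atoms form a ring of six atoms, and the saddle point in question is a boat.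

The forecaster reasoned that the methoxy group on C5 would lower the barrier by stabilizing partial positive character at that carbon. It reasoned that the aryl group on C2 would lower the barrier again by easing the loosening of the carbon-oxygen bond. The boat was expected to cost extra energy compared with a chair. The forecaster concluded that the barrier would lie somewhat above a chair value. The forecaster reasoned that the reaction would run clearly downhill, with an ester carbonyl replacing a ketene acetal and a conjugated alkene forming. It thought that the cis geometry of that alkene would temper the gain.

What follows is electronic energy at ωB97M-V/def2-TZVP on geometries from B3LYP-D3(BJ)/def2-SVP in the gas phase, with each barrier counted from the reactant at its lowest located minimum, wherever nothing else is named.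

For this saddle point the calculation has a barrier of 29.4 kcal/mol at ωB97M-V/def2-TZVP//B3LYP-D3(BJ)/def2-SVP in the gas phase, in electronic energy, above the reactant at its lowest located minimum.

As to the height of the step, the blind forecast of 29.0 kcal/mol for the barrier in electronic energy above the reactant at its lowest located minimum at ωB97M-V/def2-TZVP//B3LYP-D3(BJ)/def2-SVP in the gas phase proved 0.4 kcal/mol too low, which counts as a hit.

With zero-point energy included, the figure is a barrier of 27.9 kcal/mol at ωB97M-V/def2-TZVP//B3LYP-D3(BJ)/def2-SVP in the gas phase, in electronic energy with zero-point energy, above the reactant at its lowest located minimum. Enthalpy comes next, with a barrier of 27.6 kcal/mol at ωB97M-V/def2-TZVP//B3LYP-D3(BJ)/def2-SVP in the gas phase, in enthalpy, above the reactant at its lowest located minimum. The harmonic free energy gives a barrier of 28.8 kcal/mol at ωB97M-V/def2-TZVP//B3LYP-D3(BJ)/def2-SVP in the gas phase, in free energy (harmonic, 1 atm), above the reactant at its lowest located minimum.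

The treatment of low modes after Grimme places each vibration's entropy between that of a harmonic oscillator and that of a free rotor, closer to the rotor the softer the vibration, and it leaves zero-point energy and enthalpy harmonic.

That treatment yields a barrier of 28.3 kcal/mol at ωB97M-V/def2-TZVP//B3LYP-D3(BJ)/def2-SVP in the gas phase, in free energy (low modes after Grimme, 1 atm), above the reactant at its lowest located minimum. The standard state comes last, with a barrier of 28.8 kcal/mol at ωB97M-V/def2-TZVP//B3LYP-D3(BJ)/def2-SVP in the gas phase, in free energy (harmonic, 1 M), above the reactant at its lowest located minimum and a barrier of 28.3 kcal/mol at ωB97M-V/def2-TZVP//B3LYP-D3(BJ)/def2-SVP in the gas phase, in free energy (low modes after Grimme, 1 M), above the reactant at its lowest located minimum.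

The starting point of the count is open to choice as well, and the alternative here gives a barrier of 25.7 kcal/mol at ωB97M-V/def2-TZVP//B3LYP-D3(BJ)/def2-SVP in the gas phase, in electronic energy, above the minimum at the reactant end of the path.

Now to where the step leads. The geometry method has a -41.5 kcal/mol reaction energy at B3LYP-D3(BJ)/def2-SVP in the gas phase, in electronic energy, between the minima at the two ends of the path. The path has a -40.3 kcal/mol reaction energy at ωB97M-V/def2-TZVP//B3LYP-D3(BJ)/def2-SVP in the gas phase, in electronic energy, between the minima at the two ends of the path. The step has a -37.3 kcal/mol reaction energy at ωB97M-V/def2-TZVP//B3LYP-D3(BJ)/def2-SVP in the gas phase, in electronic energy, between the reactant and the product, each at its lowest located minimum.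

The blind forecast of -22.0 kcal/mol for the reaction energy in electronic energy between the reactant and the product, each at its lowest located minimum at ωB97M-V/def2-TZVP//B3LYP-D3(BJ)/def2-SVP in the gas phase proved 15.3 kcal/mol too high.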